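Let us start with what you can read straight off the drawing of `C[C:5]1=[C:7](C)[C:6](=O)[CH2:1]O1`. You see a ring of five atoms with one oxygen in it. C5 carries a methyl group and is bonded to the ring oxygen. C7 carries the other methyl group and is drawn with a double bond to C5. C6 is the carbonyl carbon, joined to C7 on one side and to the methylene carbon C1 on the other. C1 in turn is bonded to the ring oxygen.

Now look at the product, `C[C:5]1([C:7](C)=[C:6]=O)O[CH2:1]1`. What has happened to C1? It has left the carbonyl carbon and gone over to C5. C1-C6 breaks, and C1-C5 forms. C1, C5 and the oxygen now make up a ring of three atoms. C5-C7 drops to a single bond, and C6-C7 rises to a double bond, so C6 is drawn with two double bonds, one to C7 and one to its oxygen. How are the reacting atoms arranged at the saddle point? C1, C5, C7 and C6 form a ring of four atoms there.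

The saddle point and the minima on both sides of it were optimised at B3LYP-D3(BJ)/def2-SVP, and the other levels are single points on those geometries. That leaves you with three questions. How high is the barrier for this shift of the methylene carbon? What does each of the other levels make of it? And what does each make of the energy of the product against the reactant?

You need a convention before any energy: unless something else is named, an energy here is an electronic energy at B3LYP-D3(BJ)/def2-SVP in the gas phase, and a barrier is counted from the minimum at the reactant end of the path.

Take the barriers in turn. In the calculation, with the saddle point and the minima on both sides kept as optimised at B3LYP-D3(BJ)/def2-SVP, the barrier in electronic energy above the minimum at the reactant end of the path in the gas phase comes to 84.9 kcal/mol at B3LYP-D3(BJ)/def2-SVP, 84.8 kcal/mol at B3LYP/def2-SVP, 83.7 kcal/mol at M06-2X/def2-TZVP and 84.5 kcal/mol at ωB97M-V/def2-TZVP.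

Next, the reaction energies. The geometry's own level yields a reaction energy of 42.0 kcal/mol in electronic energy between the minima at the two ends of the path at B3LYP-D3(BJ)/def2-SVP in the gas phase. With the dispersion term left off you get a reaction energy of 41.9 kcal/mol in electronic energy between the minima at the two ends of the path at B3LYP/def2-SVP//B3LYP-D3(BJ)/def2-SVP in the gas phase. The third level returns a reaction energy of 36.9 kcal/mol in electronic energy between the minima at the two ends of the path at M06-2X/def2-TZVP//B3LYP-D3(BJ)/def2-SVP in the gas phase. The fourth comes out with a reaction energy of 38.9 kcal/mol in electronic energy between the minima at the two ends of the path at ωB97M-V/def2-TZVP//B3LYP-D3(BJ)/def2-SVP in the gas phase.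

Which way does each of the other levels shift the barrier? Take them in the same order. Set against B3LYP-D3(BJ)/def2-SVP, B3LYP/def2-SVP//B3LYP-D3(BJ)/def2-SVP moves the barrier, counted from the minimum at the reactant end of the path, by 0.1 kcal/mol, which counts as about the same, both in electronic energy in the gas phase. Set against B3LYP-D3(BJ)/def2-SVP, M06-2X/def2-TZVP//B3LYP-D3(BJ)/def2-SVP lowers the barrier, counted from the minimum at the reactant end of the path, by 1.3 kcal/mol, both in electronic energy in the gas phase. Set against B3LYP-D3(BJ)/def2-SVP, ωB97M-V/def2-TZVP//B3LYP-D3(BJ)/def2-SVP moves the barrier, counted from the minimum at the reactant end of the path, by 0.4 kcal/mol, which counts as about the same, both in electronic energy in the gas phase.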